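Which bonds have to be made and broken when `C[n:1]1[n:7][n:9][c:2](-c2ccc(-c3cccc(C#N)c3)o2)[n:5]1>>C[N-:1][N+:5]#[C:2]c1ccc(-c2cccc(C#N)c2)o1.[N:7]#[N:9]` runs from left to right?

The two bonds that break are C2-N9 and N1-N7. As drawn, from left to right, this step is a loss of dinitrogen from a 2,5-disubstituted tetrazole to a nitrile imine.

Start with the reactant. Its ring has five members, four nitrogen atoms and one carbon atom, joined in the sequence N1, N7, N9, C2, N5 and back to N1. Two of these ring atoms carry substituents. N1 bears a methyl group. C2 bears a furan ring, attached through a carbon next to the furan oxygen. The other carbon next to that oxygen bears a phenyl ring, and this phenyl ring has a cyano group at its meta position. N7, N9 and N5 carry no substituent.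

Now take the ring apart by its labels. N7 and N9 are neighbours in the ring, and the two broken bonds are the ones that tie this pair to the rest of it, so the pair comes away as one molecule. That molecule is `[N:7]#[N:9]`, with N7-N9 drawn as a triple bond. The other three ring atoms remain as an open chain in `C[N-:1][N+:5]#[C:2]c1ccc(-c2cccc(C#N)c2)o1`. What is new there is the triple bond drawn for C2-N5, a formal positive charge on N5 and a formal negative charge on N1, which keeps its methyl group and is drawn with a single bond to N5. As for bonds made, none joins two atoms that were apart: every bond in the products links atoms that are already neighbours in the reactant.

Both barriers count from the reactant at its lowest located minimum, at B3LYP-D3(BJ)/def2-SVP in the gas phase, with geometries and harmonic frequencies of that level; in this class one molecule passes through the saddle point. Added here is the change in zero-point energy, the energy that a molecule's vibrations keep even at absolute zero. In electronic energy 43.9 kcal/mol, with zero-point energy 40.1 kcal/mol: this reaction's correction comes to -3.8 kcal/mol. In the 197 reactions counted for this class the median correction is -3.7 kcal/mol, four in five from -3.9 kcal/mol to -3.6 kcal/mol. Taking 3.7 kcal/mol off the electronic barrier of each of these reactions gave the one with zero-point energy to within 0.2 kcal/mol in at least four cases in five: the margin to keep. For this reaction the median correction gives 40.2 kcal/mol, the computed barrier 40.1 kcal/mol: a gap of 0.1 kcal/mol, inside the margin.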